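On seeing the structures, the forecaster thought of a three-membered ring that should open while a hydrogen shifts from one ring carbon to its neighbour. What has to be known before anything is said of energies? What the drawings themselves show. The reactant is `[H]/N=[C:1]1/[CH:3](O)[C:5]1(C)N`. Its ring is made of C1, C3 and C5. C1 is the imine carbon, C3 bears the hydroxyl group and H3, and C5 bears a methyl group and an amino group. The product is `[H]/N=[CH:1]\[C:3](O)=[C:5](/C)N`, an open chain. Between the two drawings C3-H3 breaks, C5-C1 breaks, C1-H3 forms, and C3-C5 rises to a double bond. At the saddle point the reacting atoms form a ring of four atoms.

How high would the barrier be? The forecaster reasoned that H3 would shift as a hydride onto the imine carbon while the electrons of the breaking ring bond went into the new double bond. It reasoned that the hydroxyl group would steady positive character at the carbon giving up the hydrogen, and that the amino group would do the same at the carbon leaving the ring bond. The forecaster argued that a hydrogen bridging two carbons while a ring opens should carry a cost of its own, and that the two helping groups should keep that cost below the cost of an unassisted opening.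

Where would the hydrogen stand, and what kind of transition state would this be? The forecaster expected the opening of the ring to release energy, so it reasoned that the transition state should not be late. It pictured H3 roughly between the two carbons, and it expected H3 to stand somewhat closer to C3 than to C1. Its guess for the transition state was central.

Now the calculation, geometry before energy. What are the distances among the reacting atoms? The saddle point shows C3-H3 at 1.31 Å and C5-C1 at 2.49 Å and C1-H3 at 1.47 Å at the transition state. How far has each bond changed in bond order? The meaning of the terms comes before the numbers: charges are IAO charges and bond orders are Wiberg bond orders in the IAO basis, at B3LYP-D3(BJ)/def2-SVP on the data set's geometries. On the two bonds to the hydrogen: C3-H3 stands at 49% of its change in bond order at the transition state, and C1-H3 stands at 40% of its change in bond order. On the ring bond: C5-C1 stands at 72% of its change in bond order. Set against each of the hydrogen's bonds, C5-C1 is further along than C3-H3 at the transition state, and at the transition state, C1-H3 is less advanced than C5-C1. The calculation also gives C3-C5 with a bond order of 1.26 at the transition state. On the whole set: the three forming and breaking bonds have made 54% of their change in bond order on average.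

What must be fixed before an energy can be read? The convention: unless something else is named, an energy here is an electronic energy at B3LYP-D3/TZVP in the gas phase, and a barrier is counted from the reactant as the data set optimised it on its own. The RGD1 data set gives the energies, at B3LYP-D3/TZVP; ours, on the set's geometries, are the bond orders and charges, at B3LYP-D3(BJ)/def2-SVP; the set assigned the saddle point to this reaction with a trained classifier, and it reports no path followed from it at a DFT level. The data set lists this step in the opposite direction: the side told here as the reactant is the one that it lists as the product, and the barrier told here is counted from the data set's own energies of the saddle point and of that side. With that in place, the calculation gives a barrier in electronic energy at B3LYP-D3/TZVP in the gas phase (above the reactant as the data set optimised it on its own) that comes to 70.3 kcal/mol. For the two sides set against each other it gives a reaction energy in electronic energy at B3LYP-D3/TZVP in the gas phase (between the molecules of the two sides, each as the data set optimised it on its own) that comes to -33.3 kcal/mol. For the way back it gives a reverse barrier in electronic energy at B3LYP-D3/TZVP in the gas phase (above the product as the data set optimised it on its own) that comes to 103.7 kcal/mol.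

What became of each item? On the bond that gives up the hydrogen: the blind forecast of 1.32 Å for C3-H3 at the transition state was 0.01 Å too long, which counts as a hit. On the bond that receives it: the forecast of 1.42 Å for C1-H3 was 0.05 Å too short, which counts as a hit. On the character of the saddle point: the blind forecast that the transition state would be central holds: this is a central transition state. On the barrier: the blind forecast of 30.0 kcal/mol for the barrier in electronic energy at B3LYP-D3/TZVP in the gas phase (above the reactant as the data set optimised it on its own) was 40.3 kcal/mol too low.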